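`C[C:7](=[O:1])[N:8](N)[CH2:4]O`

The bonds of this step change in a ring of four reacting atoms at the saddle point, C4, N8, C7 and O1, and the reaction as drawn is `C[C:7](=[O:1])[N:8](N)[CH2:4]O>>C/[C:7]([O:1][CH2:4]O)=[N:8]\N`. A class here gathers steps in which the same bonds change; in this step a carbon-oxygen bond forms, a carbon-nitrogen bond breaks, a carbon-nitrogen single bond becomes a double bond and a carbon-oxygen double bond becomes a single bond; its fellow members are steps that start from one molecule, from two public data sets, recomputed here. For the class it counts which bonds change and which of them share an atom, nothing else in the molecule; no member has more than 10 non-hydrogen atoms. The reactant is an amide of acetic acid whose nitrogen, N8, carries two groups besides the carbonyl carbon: an amino group and a hydroxymethyl group. C7 is that carbonyl carbon, and it bears a methyl group, the double bond to O1 and the single bond to N8. C4 is the methylene carbon of the hydroxymethyl group, bonded to N8, to a hydroxyl oxygen and to two hydrogens. N8 has three single bonds, to C7, to C4 and to the amino nitrogen. Neither molecule carries a formal charge. In the step, C4-N8 breaks and C4-O1 forms, while N8-C7 rises to a double bond and C7-O1 drops to a single bond. The product is a hydrazonate ester. New in it is the oxygen bridge from C7 through O1 to C4, which makes C4 the carbon of a hemiacetal group, set between two oxygens. N8 now bears just the double bond to C7 and the amino group. One level throughout, B3LYP-D3(BJ)/def2-SVP, gas phase, geometries and harmonic frequencies included; in this class one molecule passes through the saddle point; each barrier is taken from the minimum at the reactant end of the path. Zero-point energy is what a molecule's vibrations keep at absolute zero; a barrier takes in its change from starting point to saddle point. In electronic energy the barrier is 61.5 kcal/mol, with zero-point energy 59.0 kcal/mol: this step's correction comes to -2.5 kcal/mol. Counted over 111 of the class's steps, the correction has a median of -2.5 kcal/mol; the middle four fifths reach from -2.8 kcal/mol to -1.6 kcal/mol; the step told here lies inside that range. To estimate a further step of this class, take 2.5 kcal/mol off its electronic barrier and expect to be within 0.9 kcal/mol, as for at least four in five counted steps. Applied here the rule yields 59.0 kcal/mol, the calculation 59.0 kcal/mol; that leaves 0.0 kcal/mol, which is inside the margin.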